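The question is what happens to the bonds in the step `C1[C@@H]2O[C@H:5]3[C@@H]2[C@H:6]3[O:2]1>>C1[C@@H]2O[CH2:5][C@@H]2[C-:6]=[O+:2]1`, and what barrier the calculation gives for it. Its class: steps of two public data sets, computed anew, in which bonds between the same elements form, break and change their order in the same pattern. The bond to be made is C5-H6; the bonds to be broken are C6-H6 and C6-C5; and O2-C6 rises to a double bond. One molecule stands on each side, and the two are isomers, each with five carbons, two oxygens and six hydrogens. The reactant is a tricycle in which every carbon and oxygen atom belongs to a ring. C5 and C6 are bonded to each other and to a common unlabelled methine carbon, and these three carbons make up a three-membered ring. That methine carbon is also bonded to a second methine carbon. The two methine carbons, C5 and a ring oxygen make up a four-membered ring. The two methine carbons, C6, O2 and a methylene carbon make up a five-membered ring, with O2 linking C6 to the methylene carbon. C5 bears one hydrogen, the ring oxygen and two ring carbons. C6 bears H6, O2 and two ring carbons. O2 has two single bonds. At the saddle point, three of the four named atoms form a ring, and a bond that changes lies outside it. The product has lost the three-membered ring and keeps the four-membered and five-membered rings. New in it are a C5 with two hydrogens, the former H6 among them, and a C6 with no hydrogen, joined to the first methine carbon and, by the double bond, to O2. C6 carries a formal negative charge and O2 a formal positive one, so the product is neutral overall. Both barriers are electronic energies in the gas phase, counted from the minimum at the reactant end of the path, on geometries from B3LYP-D3(BJ)/def2-SVP. -2.4 kcal/mol: by so much this step's barrier moves from M06-2X/def2-TZVP, 54.2 kcal/mol, to ωB97M-V/def2-TZVP, 51.8 kcal/mol. For that change the class's median is -0.8 kcal/mol over 223 steps computed alike; eight of ten lie between -2.2 kcal/mol and -0.2 kcal/mol; this step lies under the lower end of that span. For a next step of this class computed alike: add the class's median to the barrier at M06-2X/def2-TZVP and allow for 1.4 kcal/mol: in eight of ten or more of these steps the sum lay that near the barrier at ωB97M-V/def2-TZVP. For this step the sum did not come within the allowance: 53.4 kcal/mol, 1.6 kcal/mol from its barrier at ωB97M-V/def2-TZVP; taken as it is, the barrier at M06-2X/def2-TZVP misses that at ωB97M-V/def2-TZVP by 2.4 kcal/mol; this step is itself among the 223 steps counted.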